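I have one starting structure, `C[S@@:2](=[O:7])[C:10](C)([CH3:5])[CH2:9]CC(F)(F)F`, and two ways out of it. I read the atoms. S2 carries O7, a methyl group and C10. C10 carries two methyl groups and the methylene carbon C9, and C9 leads through a second methylene group to the trifluoromethyl group. O7 takes up a hydrogen in both paths, and C10-S2 breaks in both paths. What differs is the carbon that gives up the hydrogen.

One route is drawn as `C[S@@:2](=[O:7])[C:10](C)(C)[CH2:9]CC(F)(F)F>>C[S:2][OH:7].C[C:10](C)=[CH:9]CC(F)(F)F`. This is the methylene hydrogen path. H9 moves from C9 to O7. H9-O7 forms, H9-C9 breaks, C10-S2 breaks, S2-O7 drops to a single bond, and C9-C10 rises to a double bond. The two products are `CSO` and `C[C:10](C)=[CH:9]CC(F)(F)F`. In the alkene, C10 keeps both of its methyl groups.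

The other route is drawn as `C[S@@:2](=[O:7])[C:10](C)(CCC(F)(F)F)[CH3:5]>>C[S:2][OH:7].C[C:10](CCC(F)(F)F)=[CH2:5]`. This is the methyl hydrogen path. C5 is one of the two methyl carbons on C10, and H5 moves from C5 to O7. H5-O7 forms, H5-C5 breaks, C10-S2 breaks, S2-O7 drops to a single bond, and C5-C10 rises to a double bond. The sulfur product is again `C[S:2][OH:7]`. The alkene is now `[CH2:5]=[C:10](C)CCC(F)(F)F`, with a methylene end at C5. In each path one bond forms and two break. The trifluoromethyl group and the methyl group on S2 stay as they are in both.

That gives me my questions. Where are the atoms at each transition state? How high is each barrier? Can the two barriers be told apart? And what differs between the two saddle points? I fix my terms here: bond orders are Wiberg bond orders in the IAO basis and charges are IAO charges, at B3LYP-D3(BJ)/def2-SVP.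

I take the methylene hydrogen path. Three bonds are in play at its saddle point. The optimised structure has lengths of 1.29 Å for H9-O7 and 1.31 Å for H9-C9 and 2.50 Å for C10-S2 at the transition state of the methylene hydrogen path.

I turn to the methyl hydrogen path and ask about the same three kinds of bond. In the calculation its saddle point has lengths of 1.30 Å for H5-O7 and 1.32 Å for H5-C5 and 2.51 Å for C10-S2 at the transition state of the methyl hydrogen path.

Now I need the height of each saddle point. Unless something else is named, an energy here is an electronic energy at ωB97M-V/def2-TZVP on geometries from B3LYP-D3(BJ)/def2-SVP in the gas phase and a barrier is counted from the reactant at its lowest located minimum. Setting the two paths side by side, I find that the barrier in electronic energy above the reactant at its lowest located minimum at ωB97M-V/def2-TZVP//B3LYP-D3(BJ)/def2-SVP in the gas phase on the methyl hydrogen path, 34.5 kcal/mol, and that on the methylene hydrogen path, 33.9 kcal/mol, are about the same. How wide is the gap? The barrier in electronic energy above the reactant at its lowest located minimum at ωB97M-V/def2-TZVP//B3LYP-D3(BJ)/def2-SVP in the gas phase of the methylene hydrogen path and that of the methyl hydrogen path lie 0.6 kcal/mol apart, which counts as about the same. Does the calculation name a winner? The methylene hydrogen path and the methyl hydrogen path lie too close to name a winner.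

I go on to the saddle points themselves, one question at a time. Where does each stand on its path? The transition state is central in both paths. How do the two bonds to the moving hydrogen compare on the methylene hydrogen path? At the transition state of the methylene hydrogen path, H9-C9 and H9-O7 are about equally far along. And on the other path? H5-C5 and H5-O7 are about equally far along at the transition state of the methyl hydrogen path.

C10, S2 and O7 take part in both routes, and I deal with them at once. The two paths are about the same in the C10-S2 distance, the charge on C10, the charge on S2 and the charge on O7, all at the transition state.

The atoms that differ are the moving hydrogen and the carbon it leaves. I look at H9 and C9. They carry a charge of 0.23 e on H9 at the transition state of the methylene hydrogen path and a charge of -0.29 e on C9. Then I look at H5 and C5. They carry a charge of 0.23 e on H5 at the transition state of the methyl hydrogen path and a charge of -0.44 e on C5.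

Now the products. The sulfur product is common to both routes, and the two alkenes differ in where the double bond stands. The reaction energy in electronic energy between the separate, relaxed molecules of the two sides at ωB97M-V/def2-TZVP//B3LYP-D3(BJ)/def2-SVP in the gas phase on the methylene hydrogen path, 16.9 kcal/mol, is lower than that on the methyl hydrogen path, 18.0 kcal/mol.

A second pair of barriers remains. The barrier in electronic energy above the reactant at its lowest located minimum at B3LYP-D3(BJ)/def2-SVP in the gas phase on the methyl hydrogen path, 22.6 kcal/mol, and that on the methylene hydrogen path, 21.8 kcal/mol, are about the same.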